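How far apart do two kinds of calculation put the barrier of this step, and what should I allow for on a next step of its class?

Start with the groups on the reacting atoms in the drawing: `CC(C)[N+:3](=[CH2:7])[CH-:1]C.O[CH2:9]O>>CC(C)[N:3]([CH3:7])[CH:1](C)[CH:9](O)O`. In this step a carbon-carbon bond forms, a carbon-hydrogen bond forms, a carbon-hydrogen bond breaks and a carbon-nitrogen double bond becomes a single bond; the steps of its class, steps that start from two molecules, taken from a public data set and computed anew, all share this pattern of bonds between the same elements. Membership goes by the changing bonds and by which of them share an atom, not by what else the molecules bear; the largest member has 10 non-hydrogen atoms.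

Take the left-hand molecule, `[CH2:7]=[N+:3]([CH-:1]C)C(C)C`, from its centre outward. N3 bears a formal positive charge and three carbon substituents: an isopropyl group, the methylene end C7, joined to N3 by a double bond, and C1. C1 bears a formal negative charge, a methyl group and one hydrogen. The two formal charges stand on neighbouring atoms, and the molecule as a whole is neutral. C1 and C7 are both bonded to N3, so the two reacting carbons of this molecule lie one atom apart.

The partner, `O[CH2:9]O`, is methanediol. Its single carbon, C9, bears two hydroxyl groups and two hydrogens, one of them named H9. The hydroxyl groups therefore sit on the atom that gains a carbon and loses a hydrogen.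

Now the changes, each between named atoms. C9 joins C1, and C9-C1 is the new carbon-carbon bond. H9 leaves C9 and passes to C7: C9-H9 breaks and C7-H9 forms in the same step. C7-N3 drops to a single bond.

The product, `CC(C)[N:3]([CH3:7])[CH:1](C)[CH:9](O)O`, is a neutral amine with both formal charges gone. C7 is now a methyl group on N3, and C1 now bears C9, which keeps its two hydroxyl groups and one hydrogen.

On geometries from B3LYP-D3(BJ)/def2-SVP throughout: electronic energies in the gas phase, with barriers from the separated molecules. 33.9 kcal/mol at B3LYP/def2-SVP, 27.1 kcal/mol at B3LYP-D3(BJ)/def2-SVP: this step's barrier moves by -6.8 kcal/mol between the two. The class's own record, 78 steps computed alike: a median move of -5.6 kcal/mol, eight of ten from -7.5 kcal/mol to -4.2 kcal/mol: this step lies inside that span. The barrier at B3LYP-D3(BJ)/def2-SVP of a next step computed alike is estimated by its barrier at B3LYP/def2-SVP with the class's median added, give or take 1.9 kcal/mol: the sum lay that near in eight of ten or more of the steps counted. 6.8 kcal/mol is this step's miss with nothing added, 1.2 kcal/mol its miss with the median added (33.9 kcal/mol gives 28.3 kcal/mol, against 27.1 kcal/mol at B3LYP-D3(BJ)/def2-SVP); the second is within the allowance. This step is itself among the 78 steps counted.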